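As drawn, a fluorine atom sits on one reacting carbon and a dioxolane ring on another: `O=[C:6]=[CH:5]F.C1COC([CH:4]=[O:7])O1>>O=[C:6]1[C@@H:5](F)[C@H:4](C2OCCO2)[O:7]1`. The step drawn here, read from left to right, is a [2+2] cycloaddition of a ketene with a carbonyl compound to a beta-lactone. The ketene is `O=[C:6]=[CH:5]F`: C6 is its central carbon, doubly bonded to C5 and to an unlabelled terminal oxygen, and C5 bears the fluorine and one hydrogen. The carbonyl compound is the aldehyde `C1COC([CH:4]=[O:7])O1`: C4 is doubly bonded to O7 and carries one hydrogen, and its remaining substituent is the acetal carbon of the dioxolane ring. That acetal carbon stands next to C4 and holds two ring oxygens and one hydrogen. The dioxolane ring has five members, two oxygens and three carbons, and it passes into the product unchanged.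

Two bonds form in this step. C5-C4 joins the fluorine-bearing carbon of the ketene to the aldehyde carbon, and C6-O7 joins the central carbon of the ketene to the aldehyde oxygen. Each reactant contributes a unit of two atoms: C5 and C6 from the ketene, C4 and O7 from the aldehyde. C5-C6 drops to a single bond, and C4-O7 drops to a single bond. No bond is lost outright: C5 and C6 stay joined, as do C4 and O7.

The product is `O=[C:6]1[C@@H:5](F)[C@H:4](C2OCCO2)[O:7]1`. Its lactone ring has four members, three carbons and one oxygen. Around that ring, C6 is bonded to C5, C5 to C4, C4 to O7, and O7 back to C6. C6 keeps its terminal oxygen as the carbonyl group of the lactone. C5 bears fluorine and hydrogen and stands next to that carbonyl carbon, whereas C4 bears hydrogen and the dioxolane ring and stands next to the ring oxygen O7. The fluorine and the dioxolane ring thus end up on neighbouring ring carbons, C5 and C4, and each of these two atoms is drawn as a stereocentre with a defined configuration. Two molecules become one, and no atom is gained or lost.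

How far a bond has come means the share that it has made of its change in Wiberg bond order between the path's two ends; energies are electronic, at B3LYP-D3(BJ)/def2-SVP, in the gas phase, counted from the complex of the two partners. 14.1 kcal/mol is the barrier, -40.5 kcal/mol the reaction energy. At the saddle point C5-C4 measures 2.35 Å (bond order 0.25) and C6-O7 measures 1.88 Å (bond order 0.35). The 342 steps of its class, computed alike, have a median of 34% for how far the two forming bonds have come at the saddle point, and eight of ten lie between 29% and 41%; here it is 30% on the mean: this step lies at the lower edge of that span, within a point of its end. Halved at the median of their reaction energies, -30.7 kcal/mol, these steps show a median of 32% at the saddle points of the more downhill half and of 36% in the other half: 4 points apart, the more downhill half the less far along, but step by step the tie is weak (a correlation of +0.33 between reaction energy and progress; under +0.50): in this class the two halves do not part clearly; this step is of the more downhill half. Three classes computed alike, in the order of their median reaction energies, each with that median and with the median of how far the bonds have come at its saddle points: a 1,3-dipolar cycloaddition of a nitrile imine to an alkyne, 149 steps: -107.9 kcal/mol, 15%; this step's class, 342 steps: -30.7 kcal/mol, 34%; a retro-Diels-Alder loss of an alkyne from a 7-oxanorbornadiene to a furan, 90 steps: +11.2 kcal/mol, 60%. In this step's class the bonds have come within 7 points of the class's median in eight of ten or more of the steps: so much to allow for on a next step of the class.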